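`C[S@@+:7]([CH2-:9])[CH2:3][CH:4](c1ccoc1)c1ccoc1`

Keep three bonds in view as you read this reaction, H4-C9, H4-C4 and C3-S7: `C[S@@+:7]([CH2-:9])[CH2:3][CH:4](c1ccoc1)c1ccoc1>>C[S:7][CH3:9].c1cc([C:4](c2ccoc2)=[CH2:3])co1`. As drawn, from left to right, this step is an alpha',beta elimination of a free sulfonium ylide over five centres, the ylide carbon taking the beta hydrogen, giving an alkene and a sulfide.

What is the reactant? You have a sulfur, S7, with three carbons on it: a methyl group, the methylene carbon C9 and the methylene carbon C3. S7 carries a formal positive charge and C9 a formal negative charge, and the molecule as a whole is neutral. C3 is bonded to C4. What sits on C4? You find H4 and two furan rings, each a five-membered ring of four carbons and one oxygen, each bound to C4 through a ring carbon that has no bond to the ring oxygen.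

And what do you get on the other side? Two neutral molecules. H4 passes from C4 to C9: H4-C9 forms and H4-C4 breaks. C3-S7 breaks as well, and C4-C3 rises to a double bond. The sulfur product is dimethyl sulfide, `C[S:7][CH3:9]`, in which C9 has become a methyl group and S7 carries no formal charge. The other product is `[CH2:3]=[C:4](c1ccoc1)c1ccoc1`, an alkene with C3 as its methylene end and both furan rings on C4.

One level serves throughout, B3LYP-D3(BJ)/def2-SVP, and the energies are electronic; the structures are the gas-phase ones throughout, and a solvent model is laid on them in single-point calculations; the zero of every barrier is the reactant at its lowest located minimum. In the gas phase this step's barrier is 7.3 kcal/mol; in a conductor-like polarizable continuum model of acetonitrile it is 8.6 kcal/mol, a shift of +1.3 kcal/mol with the change of medium. Among the steps counted for the class, 62 in all, this change of medium moves the barrier by +1.2 kcal/mol in the median; +0.3 kcal/mol to +2.2 kcal/mol covers eight of ten steps; this step is one of the counted; it lies within that span. When a further step of the class is taken up, to get the barrier in the conductor-like model of acetonitrile, add 1.2 kcal/mol to the one in the gas phase, the margin being 1.0 kcal/mol, the farthest that the span runs from its median; the margin is on the shift alone, not on how true the continuum model is; more than half of the median shift is margin here (1.0 kcal/mol of 1.2 kcal/mol): the direction carries to a further step, the size much less so. This step's barrier by the rule is 7.3 kcal/mol plus 1.2 kcal/mol, which is 8.5 kcal/mol; computed in the conductor-like model of acetonitrile, the barrier is 8.6 kcal/mol; the two lie 0.1 kcal/mol apart, inside the margin; the barrier in the gas phase, left as it is, lies 1.3 kcal/mol from the value computed in the conductor-like model of acetonitrile.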